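The step as drawn is `C1CC12[CH:2]=[CH:6][CH:7]=[CH:1]2.C[C:5](C1CC1)=[S:3]>>C[C@@:5]1(C2CC2)[C@H:2]2C3(CC3)[C@H:1]([CH:7]=[CH:6]2)[S:3]1`. As drawn, from left to right, this step is a hetero-Diels-Alder reaction of a diene with a thiocarbonyl compound. Start with what sits next to the bonds that must be made. The left-hand molecule is a cyclopentadiene whose saturated ring carbon is a spiro centre: it is shared with a cyclopropane ring and stands directly beside both diene ends, C1 and C2, each of which carries one hydrogen. The right-hand molecule is a thioketone. Its carbon, C5, bears a methyl group and a cyclopropyl group; its sulfur, S3, bears nothing beyond the double bond to C5. The product is a single bridged molecule with sulfur in its ring framework. Two bonds form: C2-C5 joins one diene end to the thioketone carbon, and C1-S3 joins the other diene end to the sulfur. No bond breaks outright, but three drawn double bonds change. C5-S3 drops to a single bond, C2-C6 drops to a single bond and C7-C1 drops to a single bond, while C6-C7 rises to a double bond. C5 now has one bond to sulfur and three to carbon. In the product, the spiro carbon is a one-atom bridge between C1 and C2. The new six-membered ring holds C2, C5, S3, C1, C7 and C6. Both reaction energies are taken between the separate, relaxed molecules of the two sides, the reactant side's energy being taken off the product side's; geometries, harmonic frequencies and energies are all computed at B3LYP-D3(BJ)/def2-SVP in the gas phase; throughout this class two molecules become one; 298.15 K, every species an ideal gas at 1 atm; the entropy term means minus the temperature times the entropy of the product side less that of the reactant side, so lost entropy shows as a plus. This step's reaction energy: -18.2 kcal/mol in electronic energy, -0.3 kcal/mol in free energy; the correction is +17.9 kcal/mol. The entropy term alone comes to +15.6 kcal/mol: the product is one molecule where two moved and turned freely, and that motion is now vibration; beside the entropy term stands +2.3 kcal/mol of zero-point energy and thermal enthalpy. Across all classes, over 30,148 computed steps in which two molecules become one (none larger than 28 non-hydrogen atoms), the median correction is +18.1 kcal/mol, four in five from +16.0 kcal/mol to +19.8 kcal/mol; where no class is known, the rule by the count of molecules serves: add 18.1 kcal/mol to the electronic reaction energy and keep a margin of 2.1 kcal/mol. That count is mostly of cycloadditions, though, and a whole class of any kind can lie outside its margin, often at about 15 kcal/mol. Among 160 counted steps of this class the median correction is +17.9 kcal/mol; +16.9 kcal/mol to +18.9 kcal/mol holds four in five; this step's own correction lies inside that range. The reaction energy in free energy of a further step of this class is estimated as its electronic reaction energy plus 17.9 kcal/mol, the margin being 1.0 kcal/mol, that range's farthest reach from its median, which covers at least four in five of the counted steps; it is the correction's spread that the margin measures: how accurate the reaction energy is at this level is another matter. This step by the count of molecules: -0.1 kcal/mol, against -0.3 kcal/mol from the calculation, a gap of 0.2 kcal/mol, inside the count's margin of 2.1 kcal/mol. With the class's median, -18.2 kcal/mol plus 17.9 kcal/mol, the estimate for this step, -0.3 kcal/mol, meets the computed value to the tenth; the nearer estimate is the class's.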